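`C[c:7]1c2c(N)nc(N)nc2cc[c:2]1[NH:6][C:3]([CH2:1]Oc1ccc2ccccc2c1)=[O:4]`

Start at the naphthalene end of the structure. Its ring carries an ether oxygen, which leads to the methylene C1, and C1 is bonded to the carbonyl carbon C3, which holds O4. From C3 the chain passes to N6, which bears H6 and the aromatic carbon C2. C2 belongs to a quinazoline ring system, and its ring neighbour C7 carries a methyl group. The ring holding C2 and C7 is fused to the ring with the ring nitrogens, and that ring carries the amino groups. The bond C3-N6 is the moving part. What happens here is a rotation about the bond from carbon to nitrogen in an N-aryl amide. At the start H6 stands on the side of O4, and at the end C2 does. The source of the structures and energies is the neural network potential OrbMol v2.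

Given the kind of step, the drawing and a short note on the start, and no number, the forecaster reasoned that C3-N6 was an amide bond with partial double-bond character, whose rotation broke the donation of the nitrogen lone pair into the carbonyl. It pictured the nitrogen pyramidalising at the transition state, the lone pair leaving conjugation and the axis stretching toward single-bond length. It judged the start, with H6 on the oxygen side, the less favoured amide form, the aryl ring sitting opposite O4 and beside C1. It took the end for the usual form, lower through steric relief and a weak contact between H6 and the ether oxygen on C1 that only this form allowed. It thought the methyl on C7 turned the aryl ring out of the amide plane, which reduced the ring's competition for the lone pair but crowded the starting form, while the electron-rich ring could give the nitrogen some support at the transition state. For the barrier it began from a typical gas-phase aryl amide, counted from the stable form, and subtracted the gap between the minima, starting as it did from the higher one.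

The energies come first. Barriers count from the starting form, in gas-phase electronic energy. The rotation passes over a barrier of 15.5 kcal/mol. The path began from a single initial conformer. The end lies 2.1 kcal/mol below the start, which leaves a return barrier of 17.6 kcal/mol. On the barrier the forecaster offered 13.5 kcal/mol, which is 2.0 kcal/mol too low. The forecast of -5.0 kcal/mol for the end minus the start lay 2.9 kcal/mol too low.

The geometry follows, beginning at the axis. C3-N6 passes from 1.37 Å through 1.45 Å in the transition structure to 1.37 Å. The forecast of 1.43 Å for the axis at the saddle point ended up 0.02 Å too short. The torsions about the axis track the turn. The torsion O4-C3-N6-H6 passes from about 0° at the start to 62° at the saddle point and to about -175° at the end, and at the start the torsion angle O4-C3-N6-C2 is about -175°, at the transition state -61°, at the end about -10°. At the saddle point both groups on N6 lean toward O4, one on each face of the carbonyl plane. At the start the total of the bond angles around N6 is 360°, at the transition state about 330°, at the end 358°. Only one of the two paths over the top was computed. The bonds at C3 outside the axis come next. C3-O4 goes from 1.21 Å at the start to 1.20 Å at the transition state and to 1.21 Å at the end, and C3-C1 is 1.53 Å at the start, 1.51 Å at the saddle and 1.53 Å at the end. The group joined through C2-N6 turns as well: the tilt about C2-N6, counted from flat, is about 90° at the start, about 80° in the transition structure and about 65° at the end. OrbMol v2 approximates ωB97M-V with def2-TZVPD.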